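Let's begin with the bonds: which two have to break in `O=[S@@:9]1[O:3][CH2:5][CH:1]=[CH:6][C@H:4]1c1ccc(F)cc1>>O=[S:9]=[O:3].Fc1ccc(/[CH:4]=[CH:6]\[CH:1]=[CH2:5])cc1`? You can read them off the labels: C4-S9 breaks and C5-O3 breaks.

As drawn, from left to right, this step is a retro-hetero-Diels-Alder loss of sulfur dioxide from a sultine to a diene.

Now take the left side, where you have one molecule. It is a six-membered ring made of S9, O3, C5, C1, C6 and C4. S9 carries a further oxygen outside the ring, joined by a double bond. C5 is a methylene carbon, and C4 carries a phenyl ring with fluorine para to the point of attachment. Both S9 and C4 are drawn as stereocentres.

What stands on the right? You now have two molecules. One is sulfur dioxide, `O=[S:9]=[O:3]`, which takes S9 and O3 with it. The other is the open-chain diene `Fc1ccc(/[CH:4]=[CH:6]\[CH:1]=[CH2:5])cc1`, which keeps the aryl group on C4.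

Which bonds are new on that side? Is there a bond between two atoms that were apart on the left? There is none. Instead, C4-C6 rises to a double bond, C1-C5 rises to a double bond, and O3-S9 rises to a double bond, while C6-C1 drops to a single bond. And the stereocentres? Neither S9 nor C4 is one on the right, and the C4-C6 double bond is drawn cis, with the aryl group and C1 on one side.

For both reaction energies the reactant side's energy is taken off the product side's: a difference between the separate, relaxed molecules of the two sides; geometries, harmonic frequencies and energies are all computed at B3LYP-D3(BJ)/def2-SVP in the gas phase; the class is one in which one molecule becomes two; 298.15 K, every species an ideal gas at 1 atm.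

A correction of -16.1 kcal/mol leads from this step's reaction energy of 14.4 kcal/mol in electronic energy to -1.7 kcal/mol in free energy.

By itself the entropy term is -13.9 kcal/mol: each of the two products has translation and rotation of its own, where the one reactant had a single share; zero-point energy and thermal enthalpy make up the other -2.2 kcal/mol of the correction.

Over all 8,144 computed steps in which one molecule becomes two, whatever their class, none larger than 24 non-hydrogen atoms, the median of the corrections is -15.1 kcal/mol and four in five fall between -17.1 kcal/mol and -13.3 kcal/mol; for a step whose class is not counted, that gives: electronic reaction energy less 15.1 kcal/mol, margin 2.0 kcal/mol. The margin is too narrow for some kinds of splitting, though, which take off about 18 kcal/mol.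

Within the class, over 326 counted steps, the correction has its median at -16.3 kcal/mol; -17.0 kcal/mol to -15.7 kcal/mol holds four of five; this step's own correction lies inside that range.

The finer rule puts the reaction energy in free energy of a further step of the class at its electronic reaction energy less 16.3 kcal/mol, margin 0.7 kcal/mol, that range's farthest reach from its median; it is the correction's spread that the margin measures: how accurate the reaction energy is at this level is another matter.

On this step, by the count of molecules alone, 14.4 kcal/mol less 15.1 kcal/mol gives -0.7 kcal/mol, 1.0 kcal/mol from the computed -1.7 kcal/mol: inside the count's margin of 2.0 kcal/mol.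

By the class's rule the estimate is 14.4 kcal/mol less 16.3 kcal/mol, or -1.9 kcal/mol: a gap of 0.2 kcal/mol to the computed -1.7 kcal/mol, inside that rule's margin of 0.7 kcal/mol; on this step the class's rule is the closer of the two. Oxidised sulfur needs a larger basis than def2-SVP. On the same geometries the more reliable ωB97M-V/def2-TZVP gives this step an electronic reaction energy of +8.6 kcal/mol.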